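The drawing `CC(C)C[C:7](=[O:4])[CH:9]=[C:10]=[O:6].CO[C:3]#[CH:2]>>CO[c:3]1[c:10](=[O:6])[cH:9][c:7](CC(C)C)[o:4][cH:2]1` has an isobutyl group on the carbonyl carbon C7 and a single hydrogen on C9, the carbon between C7 and the ketene carbon C10, while the alkyne carries a methoxy group on C3 and a hydrogen on C2. The step drawn here, read from left to right, is a [4+2] cycloaddition of an alpha-oxoketene with an alkyne to a 4H-pyran-4-one. The left side holds two molecules. One combines a ketone and a ketene in a single open chain: O4 is the ketone oxygen on C7, and C10 is double-bonded to both C9 and O6. The other is a short alkyne, with a triple bond between C3 and C2. The right side holds one molecule, built on a six-membered ring of five carbons and one oxygen. Two bonds form. O4-C2 is the new bond from the ketone oxygen to the alkyne carbon that bears hydrogen, and C10-C3 is the new bond from the ketene carbon to the alkyne carbon that bears the methoxy group. No bond breaks as drawn. In the same step, O4-C7 drops to a single bond, C9-C10 drops to a single bond, and C7-C9 rises to a double bond. C2-C3 is a double bond in the product. O4 is now the ring oxygen, joined to C2 and C7, and C10 is the ring's carbonyl carbon, bearing O6. By reaction energy is meant the difference between the separate, relaxed molecules of the two sides; the energies are electronic, in the gas phase; both levels are run on one set of geometries, from B3LYP-D3(BJ)/def2-SVP. This step's reaction energy reads -66.9 kcal/mol at B3LYP-D3(BJ)/def2-SVP and -60.8 kcal/mol at ωB97M-V/def2-TZVP: the reaction energy shifts by +6.1 kcal/mol. For this class (277 counted steps), shifts run from +4.5 kcal/mol to +7.2 kcal/mol in eight cases of ten, with a median of +6.0 kcal/mol; this step is among those counted and lies inside that span. For a further step of this class, its reaction energy at B3LYP-D3(BJ)/def2-SVP plus 6.0 kcal/mol stands for the one at ωB97M-V/def2-TZVP, allowing 1.5 kcal/mol, as far as that span reaches from the median; the margin is on the shift between the two levels alone, not on how accurate either level is. This step by the rule: -66.9 kcal/mol plus 6.0 kcal/mol comes to -60.9 kcal/mol; the calculation at ωB97M-V/def2-TZVP has -60.8 kcal/mol; the difference, 0.1 kcal/mol, is inside the margin.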